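An ethyl group, two methyl groups and an acyl group sit on the amidine core of `CC/[N:9]=[C:6](\C)[N:5](C)[C:2](=O)C(C)C>>CC[N:9](/[C:6](C)=[N:5]/C)[C:2](=O)C(C)C`. As drawn, from left to right, this step is a 1,3-shift of an acyl group between the two nitrogens of an amidine. In the reactant, C6 stands between the two nitrogens and carries one of the methyl groups, with a double bond to N9 and a single bond to N5. N9 bears the ethyl group as its only substituent beyond C6. N5 bears three carbon atoms: C6, the second methyl group and the carbonyl carbon C2, so that C2 and N5 make up an amide linkage as drawn. C2 in turn carries the carbonyl oxygen and an isopropyl group. The four reacting atoms are therefore C2, N5, C6 and N9, and the ethyl, methyl and isopropyl groups stay attached where they are, as does the carbonyl oxygen on C2. Four bonds change. C2-N9 forms and C2-N5 breaks, so the acyl carbon changes its nitrogen partner. N5-C6 rises to a double bond and C6-N9 drops to a single bond, so the double bond of the amidine core changes place within the same three atoms. With an ethyl group on one nitrogen and a methyl group on the other, the two sides of the step are different molecules, a pair of isomers. What is new in the product, `CC[N:9]([C:2](=O)C(C)C)/[C:6](C)=[N:5]/C`, is an amide linkage at N9, which now bears the ethyl group, C2 and C6, and a double bond from C6 to N5, which now bears only the methyl group beyond C6. Barriers from the reactant at its lowest located minimum, in electronic energy, in the gas phase, on geometries optimised at B3LYP-D3(BJ)/def2-SVP. Between M06-2X/def2-TZVP and ωB97M-V/def2-TZVP this step's barrier moves by -1.5 kcal/mol: from 29.8 kcal/mol to 28.3 kcal/mol. The 49 steps of its class computed alike show -1.7 kcal/mol in the median for that change, eight of ten between -2.0 kcal/mol and -1.3 kcal/mol: this step lies inside that span. In eight of ten or more of these steps the class's median, added to the barrier at M06-2X/def2-TZVP, gave the barrier at ωB97M-V/def2-TZVP to within 0.4 kcal/mol: on a next step of the class computed alike allow for that much. For this step too the sum came within the allowance: 28.1 kcal/mol, 0.2 kcal/mol from its barrier at ωB97M-V/def2-TZVP; taken as it is, the barrier at M06-2X/def2-TZVP misses that at ωB97M-V/def2-TZVP by 1.5 kcal/mol; this step is one of the 49 steps counted.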